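`N[C@@H:4]1[C:5](=O)[C:8](O)=[C:2]1O`

Hydroxyl groups sit on C2 and C8, an amino group and one hydrogen on C4, and a doubly bonded oxygen on C5 in the reaction `N[C@@H:4]1[C:5](=O)[C:8](O)=[C:2]1O>>N/[CH:4]=[C:2](\O)[C:8](O)=[C:5]=O`. Steps of two public data sets, computed anew, with the same pattern of forming, breaking and order-changing bonds between the same elements make up its class. The reactant is a cyclobutenone: a four-membered ring of carbon atoms holding one ketone and one carbon-carbon double bond. Going round the ring, C4 is bonded to C5 and to C2, and C5 and C2 are both bonded to C8. The double bond of the ring joins C2 and C8, and each of these two carbons bears its own hydroxyl group, an enediol unit. C5 is the ketone carbon and lies between C4 and C8. C4 is the one saturated ring atom and the one stereocentre of the molecule; it stands next to both the ketone carbon and the hydroxyl-bearing C2. The step opens the ring. One bond breaks, C4-C5, the single bond between the stereocentre and the ketone carbon, and no pair of atoms unbonded in the reactant becomes bonded. The other three changes run along the chain of carbons that remains: C4-C2 rises to a double bond, C8-C2 drops to a single bond and C8-C5 rises to a double bond. At the saddle point the reacting atoms form a ring of four atoms. The product is an open-chain vinylketene: C5 is now the ketene carbon, doubly bonded to both its oxygen and C8, while C4, no longer a stereocentre, is an enamine carbon, its amino group drawn cis to the hydroxyl group on C2. Gas phase, electronic energies, barriers from the minimum at the reactant end of the path; the geometries come from B3LYP-D3(BJ)/def2-SVP. 23.3 kcal/mol at B3LYP/def2-SVP, 23.0 kcal/mol at B3LYP-D3(BJ)/def2-SVP: this step's barrier moves by -0.3 kcal/mol between the two. Over 40 steps of the class, computed alike, that change has a median of -0.4 kcal/mol; its middle eight tenths run from -0.7 kcal/mol to -0.1 kcal/mol: this step lies inside that span. The barrier at B3LYP/def2-SVP with the class's median added came within 0.3 kcal/mol of the barrier at B3LYP-D3(BJ)/def2-SVP in eight of ten or more of these steps: allow for as much on a next step of the class. For this step too the sum came within the allowance: 22.9 kcal/mol, 0.1 kcal/mol from its barrier at B3LYP-D3(BJ)/def2-SVP; taken as it is, the barrier at B3LYP/def2-SVP misses that at B3LYP-D3(BJ)/def2-SVP by 0.3 kcal/mol; this step is one of the 40 steps counted.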